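Exam question: trace the step `COC(OC)[C:9](=[S:3])[O:1][c:4]1ccccc1>>COC(OC)[C:9]([S:3][c:4]1ccccc1)=[O:1]` along its computed path from the reactant end to the product end.

The answer starts at the reactant end of the path, with the structure drawn on the left of the arrow. C9 carries a double bond to S3 and a single bond to O1. O1 links C9 to C4, a carbon of the phenyl ring. S3 has C9 as its only neighbour, and C4 and S3 share no bond. The third neighbour of C9 is the carbon that bears the two methoxy groups, and this part of the molecule is drawn alike on both sides of the arrow.

The step drawn here, read from left to right, is a 1,3 shift of an aryl group from oxygen to sulfur in O-aryl thiono compounds.

On the right of the arrow, C4 is bonded to S3, and O1 has C9 as its only neighbour. Reading the two drawings against each other gives the bonds in play: C4-S3 forms and C4-O1 breaks. In the same drawings, O1-C9 rises to a double bond and C9-S3 drops to a single bond. The phenyl ring is a six-membered ring on both sides, and it is bonded through C4 on both sides. What the drawings leave open is the height of the path and the place of its transition state, and for these the path itself has to be followed.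

For all that comes next, energies are given in electronic energy at B3LYP-D3(BJ)/def2-SVP in the gas phase and a barrier is counted from the minimum at the reactant end of the path, unless something else is named. For the bonds, bond orders are Wiberg bond orders in the IAO basis.

The atom to watch along the path is C4, the carbon that holds both the forming and the breaking bond, and the point at 1% of the stretch of the path in which the bonds change has an electronic energy at B3LYP-D3(BJ)/def2-SVP in the gas phase of 17.1 kcal/mol above the minimum at the reactant end of the path, with 2.62 Å for C4-S3 (bond order 0.06), 1.46 Å for C4-O1 (0.90).

Where does the transition state lie? The transition state is reached at 48% of the stretch of the path in which the bonds change.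

How far have the two bonds at C4 come at that transition state, and is it early or late? Early or late is judged here by the bond orders: on average the two forming and breaking bonds have come 53% of their way at the transition state (early under 40%, late over 60%), which makes it central; the place on the way, in per cent of the stretch, is a second measure.

How high does the path go? The climb to the transition state comes out as a barrier of 41.6 kcal/mol in electronic energy above the minimum at the reactant end of the path at B3LYP-D3(BJ)/def2-SVP in the gas phase. Beside it stands a barrier of 43.7 kcal/mol in electronic energy above the minimum at the reactant end of the path at ωB97M-V/def2-TZVP//B3LYP-D3(BJ)/def2-SVP in the gas phase. As for the shape of the profile, the path runs in one stage.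

Then the atoms to read are again C4, S3 and O1, and the point at 96% of the stretch of the path in which the bonds change has an electronic energy at B3LYP-D3(BJ)/def2-SVP in the gas phase of 15.6 kcal/mol above the minimum at the reactant end of the path, with 2.01 Å for C4-S3 (bond order 0.93), 2.27 Å for C4-O1 (0.04).

The point at 96% of that stretch is not the path's end: its energy stands 28.2 kcal/mol above the minimum at the product end of the path. For the whole step the calculation finds a -12.6 kcal/mol reaction energy in electronic energy between the minima at the two ends of the path at B3LYP-D3(BJ)/def2-SVP in the gas phase.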